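Notes to self on the acetoxy diene plus the unsaturated lactone, exo path. On seeing the structures, the forecaster thought of a four-carbon unit adding across a ring double bond. The whole labelled reaction is `CC(=O)O/[CH:8]=[CH:7]\[CH:1]=[CH2:5].O=C1OC[CH:4]=[CH:2]1>>CC(=O)O[C@H:8]1[CH:7]=[CH:1][CH2:5][C@H:2]2C(=O)OC[C@@H:4]12`. To fix the names: partner A is `[CH2:5]=[CH:1]/[CH:7]=[CH:8]\OC(C)=O`, which bears C1, C5, C7 and C8, and partner B is `O=C1[CH:2]=[CH:4]CO1`, which bears C2 and C4. As drawn, the acetoxy group hangs on C8, while C5 is a bare methylene end. In the lactone, C2 sits next to the carbonyl carbon, and C4 is joined to the ring methylene that carries the ring oxygen. Two bonds form, C5-C2 and C8-C4, and the reacting atoms make a ring of six atoms at the saddle point.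

Now the forecast. The forecaster reasoned that the oxygen substituent on C8 would make partner A the electron-rich side, and it reasoned that the carbonyl group would make partner B the electron-poor side. The forecaster judged C5 to be the most nucleophilic carbon of partner A, so it expected C5-C2 to be the shorter of the two new contacts at the saddle point. The contact C8-C4 was expected to be the longer one, because the forecaster pictured the acetoxy group on C8 and the surroundings of C4 as getting in the way. With the new bonds only partly made, the forecaster expected a central transition state.

For the barrier, the forecaster reasoned that the acetoxy group should help. It thought that the ring alkene of partner B would be only moderately activated. It also expected a cost for partner A to keep its reactive shape with the cis arrangement at the acetoxy end. It expected no extra stabilisation on the exo path. On top of that the forecaster assumed an entropic price for bringing two molecules into one in the gas phase.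

On to the calculation, geometry before energy. The saddle point is a proper one, with a single imaginary frequency of 540i cm-1. The optimised structure has C5-C2 at 2.26 Å at the transition state. For this contact, the forecast of 2.12 Å for C5-C2 is 0.14 Å shorter than the calculated value and counts as a hit. The other new contact comes out as C8-C4 at 2.21 Å. The forecast of 2.40 Å for C8-C4 is 0.19 Å longer than the calculated value. Side by side, C8-C4 at the transition state, 2.21 Å, is shorter than C5-C2, 2.26 Å.

Next question for my own notes: how far along are the bonds at that point? A word on terms beforehand: by bond order is meant the Wiberg bond order in the IAO basis, by charge the IAO charge, at B3LYP-D3(BJ)/def2-SVP. The two new bonds show a bond order of 0.35 for C5-C2 at the transition state and a bond order of 0.38 for C8-C4. Counted as progress, the two forming bonds have made 37% of their change in bond order on average. The old double bonds are worth a look as well: the calculation finds a bond order of 1.48 for C5-C1, a bond order of 1.41 for C7-C8 and a bond order of 1.43 for C2-C4. The bond that becomes the new ring double bond has a bond order of 1.41 for C1-C7. As for charge moving between the two molecules, partner A has given up 0.10 e of charge at the transition state. On where the saddle point sits along the way, the blind forecast that the transition state would be central does not hold: the transition state is early.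

Last, the energies. The convention for these notes: unless something else is named, an energy here is a free energy (harmonic, 1 atm) at ωB97X-D/def2-SVP on geometries from B3LYP-D3(BJ)/def2-SVP in the gas phase, and a barrier is counted from the separated molecules. The overall change is a -30.5 kcal/mol reaction energy in free energy (harmonic, 1 atm) between the separate, relaxed molecules of the two sides at ωB97X-D/def2-SVP//B3LYP-D3(BJ)/def2-SVP in the gas phase. The climb to the exo saddle point comes out as a barrier of 36.9 kcal/mol in free energy (harmonic, 1 atm) above the separated molecules at ωB97X-D/def2-SVP//B3LYP-D3(BJ)/def2-SVP in the gas phase. Against that number, the blind forecast of 31.0 kcal/mol for the barrier in free energy (harmonic, 1 atm) above the separated molecules at ωB97X-D/def2-SVP//B3LYP-D3(BJ)/def2-SVP in the gas phase lies 5.9 kcal/mol under the calculated value. For steps of this kind the more reliable ωB97M-V/def2-TZVP puts the reaction energy about 6 kcal/mol higher than ωB97X-D/def2-SVP does, which would make it about -24 kcal/mol in free energy for this step.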